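Every bond stays in place across the step in both molecules, and the start and the end carry one drawing, with the same atoms on the same neighbours. The first case is `c1(nc(-c2ccccc2)[s:7][c:1]1[NH:6][C:5]([c:2]1cccs1)=[O:3])-c1ccccc1`, compound P, and the second is `[C@H:9]1(OCC[CH2:10]1)[C:8](=[O:11])[NH:14][c:13]1cc2sc(nc2cc1)NC(=O)C1CCCCC1`, compound Q. Each shows a rotation around the carbon-nitrogen bond in an N-aryl amide. Both axes join a carbonyl carbon to a nitrogen that carries a hydrogen and a ring carbon of an aromatic system, and both carbonyl carbons hold a ring carbon on their far side. Both geometries and energies come from a neural network potential, OrbMol v2. The differences at the axis lie in those rings. In compound P, carbonyl carbon C5 holds C2 of a thiophene ring, a ring carbon next to the ring sulfur, and N6 sits on C1 of a thiazole ring, with C1 bonded to ring sulfur S7 and to a ring carbon that bears a phenyl group. In compound Q, carbonyl carbon C8 holds C9 of a tetrahydrofuran ring, a non-aromatic stereocentre bonded to the ring oxygen and to C10, and N14 sits on C13 in the benzene part of a benzothiazole. A turn about either axis has to bring the hydrogen and the ring carbon on nitrogen past the carbonyl oxygen, and this answer tracks those atoms first.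

C1 and H6 of compound P trade places: C1 is on the side of O3 at the start, H6 at the end. At the transition state the torsion O3-C5-N6-H6 of compound P comes to 65°; it is about 175° at the start and about 0° at the end. The dihedral angle O3-C5-N6-C1 of compound P reads -58° at the saddle, against about 0° at the start and about 175° at the end. At the transition state C1 and H6 of compound P straddle the carbonyl plane and lean toward O3. The axis and the nitrogen come next in the reading. C5-N6 of compound P reads 1.45 Å at the transition state, against 1.37 Å at the start and 1.37 Å at the end. The sum of the three bond angles at N6 of compound P goes from 360° at the start to about 335° at the saddle point and to 360° at the end. The other bonds at the carbonyl carbon belong in the account as well. C5-C2 of compound P goes from 1.48 Å at the start to 1.46 Å in the transition state and to 1.48 Å at the end. C5-O3 of compound P reads 1.20 Å at the saddle, against 1.21 Å at the start and 1.22 Å at the end. The thiazole ring on N6 has its own torsion to read. At the start the twist about N6-C1 (zero when flat) of compound P is about 85°, at the saddle point about 75°, at the end about 80°. With the geometry read, the energy comes next. Energies are gas-phase electronic energy, measured from the starting form. The path over the top gives a barrier of 11.6 kcal/mol for compound P. One starting conformer of each molecule was followed. The end minus the start of compound P comes to 0.2 kcal/mol, and the two count as level. The potential approximates ωB97M-V with def2-TZVPD.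

Compound Q goes through the same sequence of atoms, with the tetrahydrofuran ring in place of the thiophene ring at the carbonyl carbon. C13 and H14 of compound Q trade places: C13 is on the side of O11 at the start, H14 at the end. The torsion O11-C8-N14-H14 of compound Q is about 180° at the start, 71° at the saddle point and about 5° at the end. At the start the torsion O11-C8-N14-C13 of compound Q is about 0°, at the transition state -59°, at the end about 180°. At the transition state both groups on N14 of compound Q lean toward O11, one on each face of the carbonyl plane. C8-N14 of compound Q goes from 1.36 Å at the start to 1.45 Å at the saddle point and to 1.37 Å at the end. The sum of the three bond angles at N14 of compound Q goes from 360° at the start to about 340° at the transition state and to 360° at the end. C8-C9 of compound Q reads 1.51 Å in the transition state, against 1.53 Å at the start and 1.53 Å at the end. C8-O11 of compound Q moves from 1.22 Å through 1.20 Å at the saddle to 1.22 Å. The bonds flanking the axis take part in this step. C13-N14 of compound Q turns as well on the way, and a turn about C8-C9 of compound Q comes with the motion. At the start the torsion N14-C8-C9-C10 of compound Q is about 145°, at the transition state 70°, at the end about 155°. The path reaches a saddle point 16.6 kcal/mol above the start for compound Q. Counted from the start, the final form of compound Q is 1.0 kcal/mol higher. The same saddle point gives a barrier of 15.6 kcal/mol for the way back of compound Q. One transition state was located per molecule, and more may exist. Set side by side, the saddle points of both molecules belong to the same kind of step. From compound P to compound Q the barrier goes up by 5.0 kcal/mol. Compound P carries its phenyl groups on the thiazole ring, and compound Q carries a cyclohexanecarbonyl amino group on the thiazole part of its benzothiazole. These molecules differ in more than the groups next to the axis.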